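Student: How high is the barrier when the tert-butyl radical meets the substrate, and how long is the new bond at the transition state?

Tutor: Look at the drawing: `OC(=O)c1ccc([C:3](=[CH2:1])c2cc3C(C)(C)CCC(C)(c3cc2Br)C)cc1.C[C:5](C)C>>C[C:5](C)(C)[CH2:1][C:3](c1c(cc2C(C)(C)CCC(C)(c2c1)C)Br)c1ccc(C(O)=O)cc1`. C1 is a methylene carbon, with two hydrogens and a double bond to C3. C3 carries two aryl rings. One ring has a carboxyl group para to C3, and the other has a bromine ortho to C3. C5 is the radical centre, and it bears three methyl groups. What happens here is an addition of a carbon radical to the unsubstituted end of a vinyl arene. C1-C5 forms and C1-C3 becomes single. In the product the unpaired electron sits on C3.

The forecaster reasoned that C3 would become a tertiary, diaryl-stabilised radical centre, so the addition should be clearly exothermic. It reasoned that the transition state should therefore be early and C1-C5 long. The forecaster expected the three methyl groups to press against the alkene hydrogens and the flanking rings. To the forecaster, the bromine would twist its ring out of the alkene plane, and that ring should then give less stabilisation. The forecaster reasoned that the radical would lie against the large aryl framework before reaction, and that part of this attraction should be lost at the transition state.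

Take the forming bond. The optimised transition state has C1-C5 measuring 2.36 Å at the saddle. The guess of 2.33 Å for C1-C5 was 0.03 Å too short. The alkene bond shows a C1-C3 distance of 1.33 Å at the path's start, C1-C3 measuring 1.36 Å in the transition structure and C1-C3 measuring 1.50 Å in the path's last minimum.

Barriers count from the complex of both partners, as gas-phase electronic energy. The geometries and energies come from a neural network potential named OrbMol v2. For the addition, the computation shows a barrier that comes to 2.8 kcal/mol. The blind forecast of 7.5 kcal/mol for the barrier proved 4.7 kcal/mol too high. The step as a whole has a reaction energy that comes to -31.4 kcal/mol between the minima at either end. The barrier is counted from a single arrangement and conformer of the partners, and a lower one may exist. The potential was trained to match ωB97M-V/def2-TZVPD.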